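How close can a forecast made from the drawn structures alone come to the computed transition state of this step?

Let us start with what the forecaster had. It was given the drawn structures and the list of bonds that change, and it had no number from the calculation. So put yourself in its place and look at the same drawing: `O=[C:8]=[NH:5].C#[C:2]/[C:4](CC)=[N:6]\[H]>>C#[C:2][C:8](=O)[NH2:5].CC[C:4]#[N:6]`. Take the two molecules on the left one at a time. Partner A is `[H]/[N:6]=[C:4](\[C:2]#C)CC`, which bears C2, C4, N6 and H6, and partner B is `[NH:5]=[C:8]=O`, which bears N5 and C8. In partner A, C4 carries the ethynyl group through C2, an ethyl group and a double bond to N6, and N6 carries H6. In partner B, C8 sits between the oxygen and N5, with a double bond to each.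

Now read across the arrow. On the right, C2 is bonded to C8, and N5 has gained H6. What remains of partner A is a nitrile, with a triple bond between C4 and N6. Two bonds form, C8-C2 and N5-H6, and two break, C4-C2 and N6-H6. C8-N5 drops to a single bond. Keep those four forming and breaking bonds in view, since everything below returns to them. The reacting atoms C2, C4, N6, H6, N5 and C8 form a ring of six atoms at the transition state.

From here the forecaster had to estimate a barrier, two lengths and the look of the saddle point. The forecaster reasoned that C8 would be strongly electrophilic and that this should lower the cost of forming C8-C2. It judged that breaking the carbon-carbon bond to the alkynyl carbon C2 would be costly. It thought the hydrogen shift between the two nitrogens would be only moderately favourable. From these points the forecaster inferred a figure for the barrier above the complex of the two partners. The forecaster expected C4-C2 to be stretched at the transition state, with the forming C8-C2 somewhat longer still. It reasoned that the bond orders would change fairly symmetrically, so the transition state should be central.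

Now we can turn to the calculation, one question at a time. Energies are given in electronic energy at M06-2X/def2-TZVP//B3LYP-D3(BJ)/def2-SVP in the gas phase, unless something else is named, and a barrier is counted from the complex of the two partners. The step as a whole comes with a reaction energy of -7.8 kcal/mol in electronic energy between the minima at the two ends of the path at M06-2X/def2-TZVP//B3LYP-D3(BJ)/def2-SVP in the gas phase. How high is the saddle point on the way there? With the saddle point and the minima on both sides kept as optimised at B3LYP-D3(BJ)/def2-SVP, the barrier in electronic energy above the complex of the two partners in the gas phase comes to 49.8 kcal/mol at B3LYP-D3(BJ)/def2-SVP, 58.9 kcal/mol at ωB97M-V/def2-TZVP and 57.6 kcal/mol at M06-2X/def2-TZVP. The blind forecast of 34.0 kcal/mol for the barrier in electronic energy above the complex of the two partners at M06-2X/def2-TZVP//B3LYP-D3(BJ)/def2-SVP in the gas phase came out 23.6 kcal/mol too low.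

Next, the geometry, beginning with the new carbon-carbon bond. The optimised structures have C8-C2 at 1.74 Å at the transition state and C8-C2 at 1.47 Å at the product end of the path. The blind forecast of 2.05 Å for C8-C2 at the transition state came out 0.31 Å too long. Now look at the carbon-carbon bond that breaks, with C4-C2 at 1.45 Å at the reactant end of the path and C4-C2 at 1.66 Å at the transition state. The forecast of 1.95 Å for C4-C2 came out 0.29 Å too long. For the moving hydrogen, the saddle point has N6-H6 at 1.21 Å and N5-H6 at 1.34 Å.

What does reaching this geometry cost each molecule? The electronic distortion energy of partner A at B3LYP-D3(BJ)/def2-SVP in the gas phase, 42.1 kcal/mol, is larger than that of partner B, 40.4 kcal/mol. Set against these costs stands an electronic interaction energy of -38.0 kcal/mol between the two distorted partners at the transition state at B3LYP-D3(BJ)/def2-SVP in the gas phase. Turning to the orbitals of the two partners, the gap from the HOMO of partner B to the LUMO of partner A at B3LYP-D3(BJ)/def2-SVP, 7.1 eV, is smaller than the gap from the HOMO of partner A to the LUMO of partner B at B3LYP-D3(BJ)/def2-SVP, 7.6 eV.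

Before we go on to charge and bonding, one word on the measures: charges are IAO charges and bond orders are Wiberg bond orders in the IAO basis, at B3LYP-D3(BJ)/def2-SVP. As for charge, partner A has given up 0.21 e of charge at the transition state, and partner B has taken up 0.21 e of charge at the transition state.

That leaves the look of the saddle point, so take the bonds in pairs. The two bonds to C2 show a bond order of 0.61 for C8-C2 at the transition state and a bond order of 0.73 for C4-C2. The two bonds to H6 show a bond order of 0.38 for N5-H6 and a bond order of 0.52 for N6-H6. On the scale from start to finish, C8-C2 stands at 61% of its change in bond order, and C4-C2 stands at 32% of its change in bond order. For the hydrogen, N5-H6 stands at 43% of its change in bond order, and N6-H6 stands at 44% of its change in bond order. Now follow the whole route: the path has a single stage, and along the path C8-C2 changes before C4-C2. Along the path N6-H6 and N5-H6 change together. The four forming and breaking bonds have made 45% of their change in bond order on average at the transition state, with a synchronicity of 0.88 at the transition state. The blind forecast that the transition state would be central holds: the saddle point is central.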